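The question: for the step `F/[CH:4]=[CH:6]/[C:3](Cl)=[CH:2]\[CH3:9]>>F[CH2:4]/[CH:6]=[C:3](/Cl)[CH:2]=[CH2:9]`, what barrier does each of several levels of theory give, and how far does the number differ from level to level?

The bond H9-C4 has to form and the bond H9-C9 has to break. The carbon chain runs C9, C2, C3, C6, C4, with chlorine on C3 and fluorine on C4, and H9 starts on the methyl carbon C9 at one end of it and arrives on C4 at the other. The double bonds move along the chain in the same step: C9-C2 rises to a double bond, C3-C6 rises to a double bond, C2-C3 drops to a single bond and C6-C4 drops to a single bond. The step drawn here, read from left to right, is a [1,5]-sigmatropic hydrogen shift.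

The saddle point and the minima on both sides were optimised at B3LYP-D3(BJ)/def2-SVP, the geometry's own level, and each of the remaining levels is a single point on those structures. Two things are open. How high does the saddle point stand above the reactant, and what is the energy between the reactant and the product? And for each remaining level, how large is the shift in the barrier?

What follows is electronic energy at B3LYP-D3(BJ)/def2-SVP in the gas phase, with each barrier counted from the reactant at its lowest located minimum, wherever nothing else is named. Carrying H9 across from C9 to C4 takes a 37.3 kcal/mol barrier in electronic energy above the reactant at its lowest located minimum at B3LYP-D3(BJ)/def2-SVP in the gas phase. For the step from end to end, the calculation has a reaction energy that comes to 4.8 kcal/mol in electronic energy between the reactant and the product, each at its lowest located minimum at B3LYP-D3(BJ)/def2-SVP in the gas phase.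

Two levels with one shared basis set come next, B3LYP/6-31G(d) and B3LYP-D3(BJ)/6-31G(d). What does the former assign to the saddle point? Its single point returns a 38.9 kcal/mol barrier in electronic energy above the reactant at its lowest located minimum at B3LYP/6-31G(d)//B3LYP-D3(BJ)/def2-SVP in the gas phase. The whole step carries a reaction energy that comes to 5.0 kcal/mol in electronic energy between the reactant and the product, each at its lowest located minimum at B3LYP/6-31G(d)//B3LYP-D3(BJ)/def2-SVP in the gas phase. As for the shift, from B3LYP-D3(BJ)/def2-SVP to B3LYP/6-31G(d)//B3LYP-D3(BJ)/def2-SVP the barrier, counted from the reactant at its lowest located minimum, rises by 1.6 kcal/mol; both barriers are in electronic energy in the gas phase.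

The second of the pair comes out with a 38.1 kcal/mol barrier in electronic energy above the reactant at its lowest located minimum at B3LYP-D3(BJ)/6-31G(d)//B3LYP-D3(BJ)/def2-SVP in the gas phase. From end to end, the step stands at a reaction energy that comes to 5.0 kcal/mol in electronic energy between the reactant and the product, each at its lowest located minimum at B3LYP-D3(BJ)/6-31G(d)//B3LYP-D3(BJ)/def2-SVP in the gas phase. Set beside the geometry's own level, from B3LYP-D3(BJ)/def2-SVP to B3LYP-D3(BJ)/6-31G(d)//B3LYP-D3(BJ)/def2-SVP the barrier, counted from the reactant at its lowest located minimum, moves by 0.8 kcal/mol: the two values count as about the same; both barriers are in electronic energy in the gas phase.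

What of M06-2X/6-311+G(d,p), which has a basis set of its own in this series? Its single point yields a 39.4 kcal/mol barrier in electronic energy above the reactant at its lowest located minimum at M06-2X/6-311+G(d,p)//B3LYP-D3(BJ)/def2-SVP in the gas phase. For the step as a whole there is a reaction energy that comes to 4.1 kcal/mol in electronic energy between the reactant and the product, each at its lowest located minimum at M06-2X/6-311+G(d,p)//B3LYP-D3(BJ)/def2-SVP in the gas phase. On the shift, from B3LYP-D3(BJ)/def2-SVP to M06-2X/6-311+G(d,p)//B3LYP-D3(BJ)/def2-SVP the barrier, counted from the reactant at its lowest located minimum, rises by 2.1 kcal/mol; both barriers are in electronic energy in the gas phase.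

Two single points remain, and they again share one basis set. The first of them places the saddle point at a 35.6 kcal/mol barrier in electronic energy above the reactant at its lowest located minimum at PBE0-D3(BJ)/def2-TZVP//B3LYP-D3(BJ)/def2-SVP in the gas phase. Its figure for the whole step is a reaction energy that comes to 5.5 kcal/mol in electronic energy between the reactant and the product, each at its lowest located minimum at PBE0-D3(BJ)/def2-TZVP//B3LYP-D3(BJ)/def2-SVP in the gas phase. Here the shift runs as follows in words of the barrier: from B3LYP-D3(BJ)/def2-SVP to PBE0-D3(BJ)/def2-TZVP//B3LYP-D3(BJ)/def2-SVP the barrier, counted from the reactant at its lowest located minimum, falls by 1.7 kcal/mol; both barriers are in electronic energy in the gas phase.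

The remaining single point assigns the passage of H9 a 39.6 kcal/mol barrier in electronic energy above the reactant at its lowest located minimum at ωB97M-V/def2-TZVP//B3LYP-D3(BJ)/def2-SVP in the gas phase. The two ends of the step stand at a reaction energy that comes to 4.7 kcal/mol in electronic energy between the reactant and the product, each at its lowest located minimum at ωB97M-V/def2-TZVP//B3LYP-D3(BJ)/def2-SVP in the gas phase. That leaves the shift for this series' closing entry: from B3LYP-D3(BJ)/def2-SVP to ωB97M-V/def2-TZVP//B3LYP-D3(BJ)/def2-SVP the barrier, counted from the reactant at its lowest located minimum, rises by 2.3 kcal/mol; both barriers are in electronic energy in the gas phase.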